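Bonds to make and break in `C=[CH:5][CH:1](C)[C:2](=[O:9])[NH:3]O>>C[CH:1]=[C:2]=[O:9].C=[CH:5][NH:3]O`: N3-C5 forms, C1-C5 breaks, N3-C2 breaks. A class here gathers steps in which the same bonds change; in this step a carbon-nitrogen bond forms, a carbon-carbon bond breaks, a carbon-nitrogen bond breaks and a carbon-carbon single bond becomes a double bond; its fellow members are steps that start from one molecule, from two public data sets, recomputed here. For the class it counts which bonds change and which of them share an atom, nothing else in the molecule; no member has more than 10 non-hydrogen atoms.

The reactant `C=[CH:5][CH:1](C)[C:2](=[O:9])[NH:3]O` is a single neutral molecule, a hydroxamic acid. C2 is its carbonyl carbon, double-bonded to O9 and joined to C1 and N3. N3 bears one hydrogen and a hydroxy group. C1 bears one hydrogen and a methyl group, and it is also joined to C5, the inner carbon of a vinyl group, which has one hydrogen of its own and a double bond to a methylene end. The path from N3 to C5 runs through C2 and C1, three bonds in all, and the new bond N3-C5 joins its two ends. At the saddle point the four atoms C1, C2, N3 and C5 form a ring, and O9 lies outside it. C1-C2 rises to a double bond. One molecule gives two. The first, `C[CH:1]=[C:2]=[O:9]`, is methylketene: C2 now has double bonds to C1 and O9. The second, `C=[CH:5][NH:3]O`, is a hydroxylamine with a vinyl group on nitrogen: N3 now bears C5 in place of C2.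

Gas phase, electronic energies, barriers from the minimum at the reactant end of the path; the geometries come from B3LYP-D3(BJ)/def2-SVP. Between B3LYP/def2-SVP and B3LYP-D3(BJ)/def2-SVP this step's barrier moves by -0.4 kcal/mol: from 87.2 kcal/mol to 86.8 kcal/mol. Eight of ten of the 419 steps of its class computed alike show a move between -1.5 kcal/mol and +0.1 kcal/mol, with a median of -0.5 kcal/mol: this step lies inside that span. Between B3LYP/def2-SVP and B3LYP-D3(BJ)/def2-SVP the class's median move is small, -0.5 kcal/mol: on a next step of this class computed alike it is the allowance that counts: 1.0 kcal/mol around the barrier at B3LYP/def2-SVP with the median added, as in eight of ten or more of these steps. If nothing is added, this step's barrier at B3LYP/def2-SVP is 0.4 kcal/mol off the one at B3LYP-D3(BJ)/def2-SVP; adding the median gives 86.7 kcal/mol and leaves 0.1 kcal/mol: within the allowance. This step is itself among the 419 steps counted.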